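Groups at the reacting atoms first, straight from the drawing: `C[C@@H](O)[CH2:8][CH2:9][CH:5]=O>>C[C@@H](O)[CH:8]=[CH2:9].O=[CH2:5]`. The steps classed with this one are steps that start from one molecule, taken from two public data sets and computed anew; they share one pattern of bonds with it: a carbon-hydrogen bond forms, a carbon-carbon bond breaks, a carbon-hydrogen bond breaks and a carbon-carbon single bond becomes a double bond. Of a structure only the changing bonds, and which of them have an atom in common, decide on membership; 10 non-hydrogen atoms is the largest member's size. The reactant is an open chain of five carbons: an aldehyde carbon, C5, at one end, a methyl group at the other, and next to that methyl group a secondary alcohol carbon, a stereocentre as drawn. C5 bears its carbonyl oxygen, one hydrogen and C9. C9 is a plain methylene, bonded to C5 and C8. C8 is a methylene too; its other carbon neighbour is the alcohol carbon, and one of its two hydrogens is H8. Note to self: the alcohol carbon and its hydroxyl group sit next to C8, outside the set of reacting atoms. Four bonds change in this step. The C8-H8 bond breaks and H8 ends up on C5 through the new C5-H8 bond. The C9-C5 bond breaks. C8-C9 rises to a double bond. At the saddle point the reacting atoms C5, H8, C8 and C9 form a ring of four atoms. Out come formaldehyde, with C5 now bearing two hydrogens, the former H8 among them, and an alkene whose terminal methylene is C9, with the alcohol carbon on C8. Electronic energies in the gas phase, barriers from the minimum at the reactant end of the path; both levels on geometries from B3LYP-D3(BJ)/def2-SVP. Between B3LYP/def2-SVP and B3LYP-D3(BJ)/def2-SVP this step's barrier moves by -0.3 kcal/mol: from 69.8 kcal/mol to 69.5 kcal/mol. The class's own record, 309 steps computed alike: a median move of -0.2 kcal/mol, eight of ten from -0.6 kcal/mol to +0.3 kcal/mol: this step lies inside that span. A small median move, -0.2 kcal/mol: the allowance is what to mind; for a next step of this class computed alike, add the class's median to its barrier at B3LYP/def2-SVP and allow 0.5 kcal/mol either way for the barrier at B3LYP-D3(BJ)/def2-SVP: eight of ten or more of the counted steps lay inside. Left as it stands, this step's 69.8 kcal/mol at B3LYP/def2-SVP lies 0.3 kcal/mol from its barrier at B3LYP-D3(BJ)/def2-SVP; the class's median added gives a sum of 69.6 kcal/mol, 0.1 kcal/mol away: within the allowance. This step is one of the 309 steps counted.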